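On seeing `F[C:3]([CH:1]=[CH2:7])=[CH2:8].FC[CH:5]=[O:4]>>FC[C@@H:5]1[CH2:8][C:3](F)=[CH:1][CH2:7][O:4]1` the forecaster thought of the carbonyl carbon C5 as the electrophilic end of the pair.

As drawn, from left to right, this step is a hetero-Diels-Alder reaction of a diene with a heterodienophile.

Partner A is `[CH2:7]=[CH:1][C:3](=[CH2:8])F`, which bears C1, C3, C7 and C8, and partner B is `[O:4]=[CH:5]CF`, which bears O4 and C5.

Reading the drawing comes before anything else. Partner A is a chain of four carbons with its two methylene ends at C8 and C7. C8 is joined to C3, C3 is joined to C1, and C1 is joined to C7. The fluorine stands on the inner carbon C3. Partner B is a small aldehyde with a fluoromethyl group on its carbonyl carbon C5. Two bonds form, C8-C5 and C7-O4, and they close a six-membered ring of O4, C5, C8, C3, C1 and C7. In the product C3-C1 rises to a double bond, so the fluorine ends up on a ring double bond. C8-C3 and C1-C7 drop to single bonds, and C5-O4 drops to a single bond as well. The fluoromethyl group stays on C5, which is now a ring carbon next to the ring oxygen.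

The forecaster reasoned that the fluoromethyl group would make C5 poorer still in electrons. It concluded that C8-C5 should be well advanced at the transition state. O4 was thought to be the nucleophilic partner. It should bond to C7 late, so C7-O4 should still be long at that point. The forecaster concluded that the average over the two new bonds should place the transition state in the central region. The forecaster judged that the fluorine on C3 would lower the electron density of the diene somewhat. That fluorine should raise the barrier modestly.

Now to the calculated structure. The saddle point carries a single imaginary frequency of 538i cm-1. Along the path the bonds change in one stage.

What do the two new bonds look like there? On the carbon side the optimised saddle point has C8-C5 measuring 2.01 Å at the transition state, and the path finishes with C8-C5 measuring 1.53 Å at the product end of the path. The blind forecast of 2.05 Å for C8-C5 at the transition state proved 0.04 Å too long, which counts as a hit. On the oxygen side stands C7-O4 measuring 2.08 Å, and the path closes with C7-O4 measuring 1.42 Å at the product end of the path. The blind forecast of 2.45 Å for C7-O4 at the transition state proved 0.37 Å too long.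

Lengths are one measure of progress, and bond orders are another. The charges are IAO charges and the bond orders are of Wiberg's kind, in the IAO basis, at B3LYP-D3(BJ)/def2-SVP. The two new links carry a bond order of 0.48 for C8-C5 at the transition state and a bond order of 0.33 for C7-O4. Among the bonds already drawn in the partners, the calculation has a bond order of 1.35 for C3-C1 and a bond order of 1.36 for C8-C3. Beside them stand a bond order of 1.52 for C1-C7 and a bond order of 1.44 for C5-O4.

How far have the new bonds come? C8-C5 has covered 48% of the way to its product bond order, and C7-O4 has covered 33% of the way to its product bond order. On average the two forming bonds stand at 41% of their change in bond order. C8-C5 is further along than C7-O4 at the transition state. Of the stretching of the two forming bonds in the imaginary mode, C8-C5 makes up 67%. The blind forecast that the transition state would be central holds: the transition state is central.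

Which way does charge move between the two molecules? Partner A has given up 0.22 e of charge at the transition state, and partner B has taken up 0.22 e of charge at the transition state. The orbitals of the separate partners give the matching picture in energy terms: the gap from the HOMO of partner B to the LUMO of partner A at B3LYP-D3(BJ)/def2-SVP, 6.2 eV, is larger than the gap from the HOMO of partner A to the LUMO of partner B at B3LYP-D3(BJ)/def2-SVP, 5.3 eV.

What remains is the cost of reaching this structure. Unless something else is named, barriers are counted from the separated molecules and given in electronic energy, in the gas phase, at PBE0-D3(BJ)/def2-TZVP//B3LYP-D3(BJ)/def2-SVP. Bending each partner into its saddle-point shape has its price, and the electronic distortion energy of partner A at B3LYP-D3(BJ)/def2-SVP in the gas phase, 25.0 kcal/mol, is larger than that of partner B, 13.8 kcal/mol. The 25.0 kcal/mol of electronic energy to distort partner A, the 13.8 kcal/mol of electronic energy to distort partner B and the electronic interaction energy of -23.7 kcal/mol between them add up to the barrier of 15.1 kcal/mol in electronic energy above the separated molecules at B3LYP-D3(BJ)/def2-SVP in the gas phase. Beyond the saddle point lies the ring product, with a -32.9 kcal/mol reaction energy between the separate, relaxed molecules of the two sides, in electronic energy at PBE0-D3(BJ)/def2-TZVP//B3LYP-D3(BJ)/def2-SVP in the gas phase. For the step itself the calculation settles on a barrier that comes to 16.1 kcal/mol above the separated molecules, in electronic energy at PBE0-D3(BJ)/def2-TZVP//B3LYP-D3(BJ)/def2-SVP in the gas phase. The blind forecast of 26.0 kcal/mol for the barrier in electronic energy above the separated molecules at PBE0-D3(BJ)/def2-TZVP//B3LYP-D3(BJ)/def2-SVP in the gas phase proved 9.9 kcal/mol too high.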